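Question: for the step `N=[C:7]=[CH:4][CH2:8][CH:2]=O>>[H]/N=[C:7](/[CH:2]=O)[CH:4]=[CH2:8]`, what would one forecast for the barrier, the lengths of the two changing carbon-carbon bonds and the position of the transition state, and what does the calculation give?

The forecaster thought at once of a shift of the formyl group from one end of a three-carbon unit to the other. The forecaster reasoned that an acyl carbon could offer both a sigma lobe and its pi system to that unit, so that the migration should escape the full penalty of a forbidden shift of a simple alkyl group. The forecaster judged the cumulated carbon to be an electrophilic terminus that should accept the incoming carbon readily. The methylene carbon was expected to give up the formyl group reluctantly. The forecaster pictured a cyclic, bridged transition state, and it reasoned that the old bond would be stretched substantially while the new bond would be somewhat longer than the old one. The barrier was expected to be high but reachable. The forecaster argued that bond making and bond breaking would stand in near balance, so the transition state should be central.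

Now the structures as drawn. In the reactant `N=[C:7]=[CH:4][CH2:8][CH:2]=O` the formyl carbon C2 is bonded to the methylene carbon C8, C8 is bonded to C4, and C4 is doubly bonded to C7, which also carries a double bond to nitrogen. In the product `[H]/N=[C:7](/[CH:2]=O)[CH:4]=[CH2:8]` C2 is bonded to C7. Between the two pictures C2-C8 breaks and C7-C2 forms. C7-C4 drops to a single bond, and C4-C8 rises to a double bond. The reacting atoms C2, C7, C4 and C8 form a ring of four atoms at the saddle point.

The geometry of that ring comes next. The calculation gives lengths of 2.04 Å for C2-C8 and 1.99 Å for C7-C2 at the transition state. For what follows, charges are IAO charges and bond orders are Wiberg bond orders in the IAO basis, at B3LYP-D3(BJ)/def2-SVP on the data set's geometries. The calculation gives a bond order of 0.43 for C2-C8 at the transition state and a bond order of 0.38 for C7-C2. In the three-carbon unit it gives a bond order of 1.27 for C7-C4 and a bond order of 1.25 for C4-C8. On how far each of the two has come: C2-C8 has made 57% of its change in bond order, and C7-C2 has made 38% of its change in bond order. On average the two forming and breaking bonds stand at 47% of their change in bond order. The charges in the ring come out as 0.24 e on C2, 0.13 e on C7 and -0.37 e on C8.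

The remaining question is how high the saddle point stands. On the convention: barriers are counted from the reactant as the data set optimised it on its own; unless something else is named they are given in electronic energy, in the gas phase, at B3LYP-D3/TZVP. Bond orders and charges are ours, at B3LYP-D3(BJ)/def2-SVP on the geometries of the RGD1 data set; the energies are that set's own, at B3LYP-D3/TZVP; the set assigned the saddle point to this reaction with a trained classifier, and it reports no path followed from it at a DFT level. The data set lists this step in the opposite direction: the side told here as the reactant is the one that it lists as the product, and the barrier told here is counted from the data set's own energies of the saddle point and of that side. The calculation gives a 63.9 kcal/mol barrier in electronic energy at B3LYP-D3/TZVP in the gas phase (above the reactant as the data set optimised it on its own). Between the two sides it gives a -6.6 kcal/mol reaction energy in electronic energy at B3LYP-D3/TZVP in the gas phase (between the molecules of the two sides, each as the data set optimised it on its own). For the way back it gives a reverse barrier in electronic energy at B3LYP-D3/TZVP in the gas phase (above the product as the data set optimised it on its own) that comes to 70.4 kcal/mol.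

The verdicts follow item by item. On the breaking bond: the blind forecast of 2.05 Å for C2-C8 at the transition state is 0.01 Å longer than the calculated value and counts as a hit. On the forming bond: the forecast of 2.20 Å for C7-C2 is 0.21 Å longer than the calculated value. On the position of the saddle point: the blind forecast that the transition state would be central holds: this is a central transition state. On the barrier: the blind forecast of 35.0 kcal/mol for the barrier in electronic energy at B3LYP-D3/TZVP in the gas phase (above the reactant as the data set optimised it on its own) lies 28.9 kcal/mol under the calculated value.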